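`CC/[N:6]=[C:7](\C1OCCO1)[N:8](C)[C:3](C)=O>>CC[N:6](/[C:7](C1OCCO1)=[N:8]/C)[C:3](C)=O`

`CC/[N:6]=[CH:7]/[N:8](C)[C:3](C)=O>>CC[N:6](/[CH:7]=[N:8]/C)[C:3](C)=O`

Read from left to right, both reactions drawn here are of one class: each is a 1,3-shift of an acyl group between the two nitrogens of an amidine.

In both the 1,3-dioxolan-2-yl member and the hydrogen member, the acetyl group shifts from one nitrogen to the other around an unchanged skeleton: C7 is the central amidine carbon, N6 carries an ethyl group and N8 a methyl group. In each reactant, N6 is joined to C7 by a double bond, while N8 is joined to C7 by a single bond and also holds the acetyl group through its carbonyl carbon C3. The bond C3-N6 forms and the bond C3-N8 breaks. In the same shift, N8-C7 rises to a double bond and C7-N6 drops to a single bond. One group is changed between the reactions, and it stands on C7: the 1,3-dioxolan-2-yl member carries a 1,3-dioxolan-2-yl group there, the hydrogen member a hydrogen atom. The 1,3-dioxolan-2-yl group is a five-membered ring of three carbons and two oxygens, attached through the carbon between the two oxygens. C7 lies on neither the bond that forms nor the bond that breaks; it is directly bonded to N6 and N8, the atoms that gain and lose the acetyl group. Each product has the acetyl group on N6, which keeps its ethyl group, and N8, with its methyl group, doubly bonded to C7.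

At 1.0 kcal/mol or less a gap counts as too close to call; a barrier means, for both members, the height above the reactant at its lowest located minimum; the barriers are told in electronic energy, in the gas phase; each structure is the one optimised at B3LYP-D3(BJ)/def2-SVP, whatever the level of its energy.

At B3LYP/def2-SVP, the 1,3-dioxolan-2-yl member has a barrier of 29.7 kcal/mol and the hydrogen member one of 41.4 kcal/mol: the 1,3-dioxolan-2-yl member has the lower one, by 11.7 kcal/mol.

The barriers at B3LYP-D3(BJ)/def2-SVP are 29.5 kcal/mol for the 1,3-dioxolan-2-yl member and 40.8 kcal/mol for the hydrogen member; between the two lies a gap of 11.3 kcal/mol, the 1,3-dioxolan-2-yl member being the lower.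

With the change of level the 1,3-dioxolan-2-yl member's barrier moves by -0.2 kcal/mol and the hydrogen member's by -0.6 kcal/mol; taken as the hydrogen member's barrier less the 1,3-dioxolan-2-yl member's, the gap is +11.7 kcal/mol at B3LYP/def2-SVP and +11.3 kcal/mol at B3LYP-D3(BJ)/def2-SVP, a move of 0.4 kcal/mol.

With 71 pairs of 64 reactions of this class counted, a single barrier moves by a median of 0.6 kcal/mol, the gap of a pair by a median of 0.6 kcal/mol, signs left aside; eight of ten gaps keep within 0.9 kcal/mol; of the 52 pairs whose gap is called at B3LYP/def2-SVP, the order is kept at B3LYP-D3(BJ)/def2-SVP by 48, turned round by none and too close to call for 4; this pair is one of those counted.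

For a further pair of this class, the estimate of the gap at B3LYP-D3(BJ)/def2-SVP is the gap at B3LYP/def2-SVP, to within 0.9 kcal/mol in eight cases of ten; a single barrier moves no further here than a gap: 0.6 kcal/mol in the median against 0.6 kcal/mol; what is counted is how the change of level carries through a pair, not the error of either level.

Worked on this pair: a move of 0.4 kcal/mol, within the 0.9 kcal/mol that eight of ten keep; the pair's order holds: the 1,3-dioxolan-2-yl member has the lower barrier at B3LYP/def2-SVP and at B3LYP-D3(BJ)/def2-SVP.

How often such an estimate holds was counted on some computed cases of the class; for further cases it may hold less often.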